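I start with what is drawn. The acetyl member is `CC(=O)[CH:1]=[N+:8]=[N-:5].c1ccc(CC[C:3]#[CH:2])cc1>>CC(=O)[C@H:1]1[N:8]=[N:5][C:3](CCc2ccccc2)=[CH:2]1`. C1 is the diazo carbon: it carries a hydrogen and the acetyl group, and it is bonded to N8, which is bonded to the terminal nitrogen N5. In the partner, `[CH:2]#[C:3]CCc1ccccc1`, C2 is the terminal alkyne carbon with its hydrogen, and C3 carries the chain that ends in the phenyl ring. Two bonds form: C1-C2 and N5-C3. A ring of five atoms closes. The methyl member is the same reaction with `C[CH:1]=[N+:8]=[N-:5]` in place of the acetyl compound. One thing changes, then: the group on C1. That group sits directly on an atom that gains a bond.

The forecaster reasoned that the methyl group would push the filled orbital of the diazo unit upward. It reasoned that the acetyl group would pull density out of C1 and lower that orbital. The forecaster expected the acetyl group to spread the negative charge of the dipole into the carbonyl. It argued that this conjugation would be partly given up as C1 bends toward C2. The forecaster judged that the alkyne would offer the acetyl case no compensation. The forecaster expected the methyl member to have the lower barrier, and it guessed a size for the gap.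

Here the level is ωB97M-V/def2-TZVP//B3LYP-D3(BJ)/def2-SVP in the gas phase, energies are told in electronic energy and a barrier is measured from the separated molecules, save where something else is named. As to the ordering of the two barriers, the blind forecast that the methyl member would have the lower barrier holds: the barrier in electronic energy above the separated molecules at ωB97M-V/def2-TZVP//B3LYP-D3(BJ)/def2-SVP in the gas phase for the acetyl member, 16.4 kcal/mol, is higher than that for the methyl member, 14.1 kcal/mol. The blind forecast of 4.0 kcal/mol for the gap by which the methyl member would lie below the other, both barriers taken in electronic energy above the separated molecules at ωB97M-V/def2-TZVP//B3LYP-D3(BJ)/def2-SVP in the gas phase, came out 1.7 kcal/mol too large, which counts as a hit. In the calculation, the barrier in electronic energy above the separated molecules at ωB97M-V/def2-TZVP//B3LYP-D3(BJ)/def2-SVP in the gas phase of the methyl member lies 2.3 kcal/mol below that of the acetyl member.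

Now I look at each transition state. By bond order is meant the Wiberg bond order in the IAO basis, by charge the IAO charge, at B3LYP-D3(BJ)/def2-SVP. I turn to C1-C2, the bond at the carbon that carries the group. The two members are about the same in the C1-C2 distance and the charge on C3, all at the transition state. I commit to that and move on.

N5-C3 is the other bond that forms. N5-C3 at the transition state of the acetyl member, 2.27 Å, is shorter than that bond at the transition state of the methyl member, 2.38 Å.

C1 carries the group. I read its charge now. The charge on C1 at the transition state of the acetyl member, -0.16 e, is more negative than that at the transition state of the methyl member, -0.12 e. Then N5, the nitrogen that bonds to C3. The charge on N5 at the transition state of the acetyl member, -0.08 e, is more positive than that at the transition state of the methyl member, -0.11 e. Then the alkyne end, C2. The optimised structures have a charge of -0.24 e on C2 at the transition state of the acetyl member, beside a charge of -0.26 e on C2 at the transition state of the methyl member.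

Where do both transition states stand on the path? The transition state is early in both members.

The step ends in the ring of the product. The reaction energy in electronic energy between the separate, relaxed molecules of the two sides at ωB97M-V/def2-TZVP//B3LYP-D3(BJ)/def2-SVP in the gas phase for the acetyl member, -51.0 kcal/mol, is higher than that for the methyl member, -59.6 kcal/mol.

Does the N5-C3 distance at the transition state go along with the barrier in this pair?

In this pair the lower barrier in electronic energy above the separated molecules at ωB97M-V/def2-TZVP//B3LYP-D3(BJ)/def2-SVP in the gas phase goes with the longer N5-C3 distance at the transition state.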